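`C[CH2:5][O:9][CH:6]=O`

Which bonds change when ethyl formate breaks down to acetaldehyde and formaldehyde, what is the barrier of this step in two kinds of calculation, where does the step stand among its like, and what is to be allowed for on a next step of the same kind? A methyl group and two hydrogens, H5 one of them, sit on C5, and a hydrogen and a doubly bonded oxygen sit on C6, with O9 bridging the two carbons in the step `C[CH2:5][O:9][CH:6]=O>>C[CH:5]=[O:9].O=[CH2:6]`. A carbon-hydrogen bond forms, a carbon-hydrogen bond breaks, a carbon-oxygen bond breaks and a carbon-oxygen single bond becomes a double bond: this pattern the step shares with the other members of its class, steps that start from one molecule, all from two public data sets, all recomputed alike. The sorting looks at the changing bonds and at which of them share an atom, at nothing beyond in the molecule; the members hold up to 9 non-hydrogen atoms. The reactant, ethyl formate, is the ester of formic acid in which O9 links the ethyl group, through its methylene carbon C5, to the formyl carbon C6. H5 starts on C5. C5-H5 breaks and C6-H5 forms. C6-O9 breaks, and C5-O9 rises to a double bond. At the saddle point the reacting atoms C5, H5, C6 and O9 form a ring of four atoms. The one molecule gives two: acetaldehyde, whose C5 now bears a doubly bonded O9 and a single hydrogen beside the methyl group, and formaldehyde, whose C6 now bears two hydrogens, the former H5 among them. Both barriers are electronic energies in the gas phase, counted from the minimum at the reactant end of the path, on geometries from B3LYP-D3(BJ)/def2-SVP. 75.0 kcal/mol at B3LYP-D3(BJ)/def2-SVP, 76.2 kcal/mol at ωB97M-V/def2-TZVP: this step's barrier moves by +1.2 kcal/mol between the two. In its class, 64 steps computed alike, the same change comes to +2.5 kcal/mol in the median and to between +1.3 kcal/mol and +4.9 kcal/mol in eight of ten: this step lies under the lower end of that span. For a next step of this class computed alike, add the class's median to its barrier at B3LYP-D3(BJ)/def2-SVP and allow 2.4 kcal/mol either way for the barrier at ωB97M-V/def2-TZVP: of the steps counted, eight of ten or more bear that out. Taken as it is, this step's barrier at B3LYP-D3(BJ)/def2-SVP misses the one at ωB97M-V/def2-TZVP by 1.2 kcal/mol; the sum with the median, 77.5 kcal/mol, is 1.3 kcal/mol off, within the allowance; on this step the median added makes the miss larger, not smaller; the allowance is the greater distance from the median to an end of the span, so a step past the end nearer the median may still lie within it. This step is itself among the 64 steps counted.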